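The ring of atoms in which the bonds change is the thing to find in `COc1ccc([C:4]([O:3][CH2:5][CH:2]=[CH2:1])=[CH2:8])cc1>>COc1ccc([C:4](=[O:3])[CH2:8][CH2:1][CH:2]=[CH2:5])cc1`. Start at C8 in the labelled reactant, the methylene end of the double bond on C4, and walk round: C4 carries O3, O3 is bonded to C5, C5 to C2, and C2 is double-bonded to C1. Between C1 and C8 the reactant as drawn has no bond. In the product C8 and C1 are bonded, and O3 is attached to C4 alone. Which bonds are at stake, then? C8-C1 forms and O3-C5 breaks. C4-O3 rises to a double bond, C5-C2 rises to a double bond, C8-C4 drops to a single bond and C2-C1 drops to a single bond. The methoxy-substituted benzene ring on C4 is drawn alike on both sides of the arrow. At the saddle point the six reacting atoms form a ring, and its shape is a boat.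

As drawn, from left to right, this step is a Claisen-type [3,3]-sigmatropic rearrangement of an allyl vinyl or allyl aryl ether, sulfide or amine.

A careful reader stops here and asks where that shape comes from. The saddle point and the minima on both sides were optimised at B3LYP-D3(BJ)/def2-SVP. Every other level below is a single point on those structures. How high does the saddle point stand above the reactant at the level that found it? How much energy separates the reactant from the product? And what becomes of those two numbers on the same structures when the basis set is exchanged, and when another functional takes over?

What follows is electronic energy at B3LYP-D3(BJ)/def2-SVP in the gas phase, with each barrier counted from the reactant at its lowest located minimum, wherever nothing else is named. The calculation gives a 27.8 kcal/mol barrier in electronic energy above the reactant at its lowest located minimum at B3LYP-D3(BJ)/def2-SVP in the gas phase. The step as a whole comes with a reaction energy of -22.3 kcal/mol in electronic energy between the reactant and the product, each at its lowest located minimum at B3LYP-D3(BJ)/def2-SVP in the gas phase.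

Those two numbers belong to one level. The basis set is the next thing to check: what do the same structures yield when only that is exchanged? Single points on them give a 26.8 kcal/mol barrier in electronic energy above the reactant at its lowest located minimum at B3LYP-D3(BJ)/def2-TZVP//B3LYP-D3(BJ)/def2-SVP in the gas phase. For the whole step the figure is a reaction energy of -21.7 kcal/mol in electronic energy between the reactant and the product, each at its lowest located minimum at B3LYP-D3(BJ)/def2-TZVP//B3LYP-D3(BJ)/def2-SVP in the gas phase.

Now another functional has to be heard. What comes out of the same structures with it? This single point delivers a 29.9 kcal/mol barrier in electronic energy above the reactant at its lowest located minimum at PBE0-D3(BJ)/def2-TZVP//B3LYP-D3(BJ)/def2-SVP in the gas phase. Beside that barrier stands a reaction energy of -22.7 kcal/mol in electronic energy between the reactant and the product, each at its lowest located minimum at PBE0-D3(BJ)/def2-TZVP//B3LYP-D3(BJ)/def2-SVP in the gas phase. How large is the shift against the level of the geometry? Set against B3LYP-D3(BJ)/def2-SVP, PBE0-D3(BJ)/def2-TZVP//B3LYP-D3(BJ)/def2-SVP raises the barrier, counted from the reactant at its lowest located minimum, by 2.1 kcal/mol; both barriers are in electronic energy in the gas phase.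

One further functional remains to be asked. Its single point comes out at a 33.6 kcal/mol barrier in electronic energy above the reactant at its lowest located minimum at ωB97X-D/def2-TZVP//B3LYP-D3(BJ)/def2-SVP in the gas phase. The two ends of the step are then separated by a reaction energy of -23.6 kcal/mol in electronic energy between the reactant and the product, each at its lowest located minimum at ωB97X-D/def2-TZVP//B3LYP-D3(BJ)/def2-SVP in the gas phase. And the shift? Set against B3LYP-D3(BJ)/def2-SVP, ωB97X-D/def2-TZVP//B3LYP-D3(BJ)/def2-SVP raises the barrier, counted from the reactant at its lowest located minimum, by 5.8 kcal/mol; both barriers are in electronic energy in the gas phase.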